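`CCC(=O)c1ccc([C:7]#[N+:1][S-:4])cc1.Br[C:2]#[CH:9]>>CCC(=O)c1ccc(-[c:7]2[n:1][s:4][cH:9][c:2]2Br)cc1`

`O=Cc1ccc([C:7]#[N+:1][S-:4])cc1.Br[C:2]#[CH:9]>>O=Cc1ccc(-[c:7]2[n:1][s:4][cH:9][c:2]2Br)cc1`

Read from left to right, both reactions drawn here are of one class: each is a 1,3-dipolar cycloaddition of a nitrile sulfide to an alkyne.

The propanoyl member and the formyl member share the alkyne partner, bromoethyne, in which C2 carries the bromine, C9 carries the hydrogen, and C2-C9 is drawn as a triple bond. They also share the reacting chain of the nitrile sulfide: C7 is triply bonded to N1, which bears a formal positive charge, and N1 is bonded to S4, which bears a formal negative charge. C7 stands on a benzene ring. In both members, C7-C2 forms and S4-C9 forms, closing a five-membered ring of C7, N1, S4, C9 and C2. No bond is drawn as breaking: C7-N1 and C2-C9, each drawn triple on the left, remain as bonds of the new ring on the right.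

The one group that is changed is the acyl group on the benzene ring. The propanoyl member has an ethyl group on the carbonyl carbon, and the formyl member has a hydrogen there. This acyl group stands on the ring carbon para to the carbon that bears C7. It is bonded to no reacting atom and to no neighbour of one, and the benzene ring lies between it and C7.

The products are isothiazoles, in which C7 bears the substituted benzene ring, C2 bears the bromine and C9 bears the hydrogen. The propanoyl member gives a ketone and the formyl member an aldehyde.

Gaps of 1.0 kcal/mol or less are left uncalled; the two barriers have the same kind of zero: the separated molecules; both kinds of energy are computed on one set of geometries, optimised at B3LYP-D3(BJ)/def2-SVP, with the harmonic frequencies from there; every barrier below is computed at B3LYP-D3(BJ)/def2-SVP in the gas phase; a free energy here means 298.15 K and an ideal gas at 1 atm for every molecule; the free energy, unlike the electronic energy, counts that two separate molecules give up free motion to reach one saddle point.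

In electronic energy, the propanoyl member has a barrier of 9.2 kcal/mol and the formyl member one of 7.8 kcal/mol: the two lie 1.4 kcal/mol apart, and the formyl member has the lower barrier.

In free energy the calculation gives 19.1 kcal/mol for the propanoyl member and 18.4 kcal/mol for the formyl member: the two lie 0.7 kcal/mol apart, too close to call.

The propanoyl member's barrier moves by +9.9 kcal/mol from electronic energy to free energy, the formyl member's by +10.6 kcal/mol; taken as the formyl member's barrier less the propanoyl member's, the gap is -1.4 kcal/mol in electronic energy and -0.7 kcal/mol in free energy, a move of 0.7 kcal/mol.

Across 343 counted pairs of 273 reactions in this class, 11.8 kcal/mol is the median size of a barrier's move and 0.4 kcal/mol that of a gap's; eight of ten gaps move by 1.0 kcal/mol or less; counted over the 116 pairs whose gap is called in electronic energy: the same order in free energy in 84, the other order in none, too close to call in 32; this pair is among those counted.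

As for a further pair of this class, the estimate of the gap in free energy is the gap in electronic energy, to within 1.0 kcal/mol in eight cases of ten; against a gap's 0.4 kcal/mol, a barrier's own median move is 11.8 kcal/mol: twice as much or more; what is counted is what the change of the kind of energy does to a pair's gap, not the error of the harmonic treatment.

The gap of this pair moves by 0.7 kcal/mol, which lies within the 1.0 kcal/mol that covers eight cases of ten; and the order that is called in electronic energy cannot be called in free energy.

How often such an estimate holds was counted on some computed cases of the class; for further cases it may hold less often.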